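Two bonds have to break in `C[C:2]1=[C:8](Br)[CH2:5][C:9](=O)[O:1][CH2:6]1>>C[C:2]([C:8](Br)=[CH2:5])=[CH2:6].O=[C:9]=[O:1]`: C5-C9 and C6-O1. No bond is made between atoms that were apart, and everything else is a change of order among bonds already present. Read around the ring as drawn, the six atoms are C2, C8, C5, C9, O1 and C6. C2 carries the methyl group, C8 carries the bromine, C9 carries the carbonyl oxygen, and C5 and C6 are the two methylene carbons. Once the ring is open, C5-C8 rises to a double bond and C2-C6 rises to a double bond, while C8-C2 drops to a single bond. O1-C9 rises to a double bond, and C9 leaves with both its oxygens as carbon dioxide. The bromine stays on C8 and the methyl group stays on C2.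

As drawn, from left to right, this step is a retro-hetero-Diels-Alder loss of carbon dioxide from a 3,6-dihydro-2-pyranone to a diene.

The geometries come from B3LYP-D3(BJ)/def2-SVP in gas phase: the saddle point and the minima on both sides were optimised there, and each further level is a single point on those structures. How high is the saddle point between the ring and the two products? Barriers are counted from the reactant at its lowest located minimum; unless something else is named they are given in electronic energy, in the gas phase, at B3LYP-D3(BJ)/def2-SVP. Passing it at the geometry's own level costs a 41.3 kcal/mol barrier in electronic energy above the reactant at its lowest located minimum at B3LYP-D3(BJ)/def2-SVP in the gas phase.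

What do the other levels give for the same structures? The first single point comes to a 50.3 kcal/mol barrier in electronic energy above the reactant at its lowest located minimum at M06-2X/6-31G(d)//B3LYP-D3(BJ)/def2-SVP in the gas phase. The second comes to a 49.2 kcal/mol barrier in electronic energy above the reactant at its lowest located minimum at ωB97X-D/def2-SVP//B3LYP-D3(BJ)/def2-SVP in the gas phase. The third comes to a 46.8 kcal/mol barrier in electronic energy above the reactant at its lowest located minimum at ωB97M-V/def2-TZVP//B3LYP-D3(BJ)/def2-SVP in the gas phase.

What separates the two ends of the step, the ring on one side and the diene with carbon dioxide on the other? The geometry's own level has a 5.9 kcal/mol reaction energy in electronic energy between the separate, relaxed molecules of the two sides at B3LYP-D3(BJ)/def2-SVP in the gas phase. The single points, in the same order as before, give a 10.1 kcal/mol reaction energy in electronic energy between the separate, relaxed molecules of the two sides at M06-2X/6-31G(d)//B3LYP-D3(BJ)/def2-SVP in the gas phase, an 8.9 kcal/mol reaction energy in electronic energy between the separate, relaxed molecules of the two sides at ωB97X-D/def2-SVP//B3LYP-D3(BJ)/def2-SVP in the gas phase and a 4.0 kcal/mol reaction energy in electronic energy between the separate, relaxed molecules of the two sides at ωB97M-V/def2-TZVP//B3LYP-D3(BJ)/def2-SVP in the gas phase.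

How far does each barrier from a single point stand from the one on which the geometry rests? In electronic energy in the gas phase, the change from B3LYP-D3(BJ)/def2-SVP to M06-2X/6-31G(d)//B3LYP-D3(BJ)/def2-SVP raises the barrier, counted from the reactant at its lowest located minimum, by 9.1 kcal/mol. For the second single point, in electronic energy in the gas phase, the change from B3LYP-D3(BJ)/def2-SVP to ωB97X-D/def2-SVP//B3LYP-D3(BJ)/def2-SVP raises the barrier, counted from the reactant at its lowest located minimum, by 8.0 kcal/mol. And for the third, in electronic energy in the gas phase, the change from B3LYP-D3(BJ)/def2-SVP to ωB97M-V/def2-TZVP//B3LYP-D3(BJ)/def2-SVP raises the barrier, counted from the reactant at its lowest located minimum, by 5.6 kcal/mol.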